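Look at this step: `[CoH:3]<-1(<-[C-:5]#[O+])(<-[C-]#[O+])(<-[C-:1]#[O+])<-[CH:6](C/N=C2/N(C(/C(S2)=C/c2ccc(OC)cc2)=O)C)=[CH2:4]1>>[Co:3](<-[C-:1]#[O+])([C@H:6]([CH3:4])C/N=C1/N(C(/C(=C/c2ccc(OC)cc2)S1)=O)C)(<-[C-:5]#[O+])<-[C-]#[O+]`

Which bonds change? C4-H3 forms, and Co3-H3 and Co3-C4 pass into an agostic contact. The step is an insertion of an alkene into a cobalt-hydrogen bond that gives the branched alkyl. How do you read the drawing? An arrow in the drawing shows a ligand atom that lends electrons to the metal, and arrows from neighbouring carbons stand for one side-on hold. What sits on the metal? In the starting complex Co3 carries three carbon monoxide ligands. Beside those ligands, Co3 holds the hydride H3 and the alkene C6-C4, with C4 as its terminal carbon. C6 carries the side chain, which ends in an iminothiazolidinone ring with a methyl on its ring nitrogen and a methoxybenzylidene group on the ring carbon next to sulfur. At the start the alkene is already lined up with the bond from Co3 to H3. How was the step computed? Both energies and geometries are those of a neural network potential, OrbMol v2; OrbMol v2 approximates ωB97M-V/def2-TZVPD, and a small network taught at that level on like steps corrected geometries and energies alike. All three points were computed with paired spins, as a singlet. One arrangement of the ligands was computed. No other reactive group of the molecule was tested.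

The forecaster saw the drawing, the kind of step, the method and a note on the starting form, and no number. The forecaster judged that little reorganisation stood between the starting complex and the moment the hydride moved, and it reasoned that hydrogen migrates easily, its spherical orbital bonding to the metal and to C4 at the same time. It also reasoned that the strong acceptor ligands left the metal fairly electron-poor and weakened back-donation to the alkene, which helped, and it expected a low barrier. It judged that sending H3 to the terminal carbon while the metal stayed on the substituted carbon brought the bulky side chain nearer the carbonyl ligands at a little steric cost, and it placed the barrier somewhat above that of a simple terminal alkene. The forecaster expected the unsaturated alkyl to gain an agostic contact from a carbon-hydrogen bond on C4, and it allowed for some weak help from the side chain as well. It reasoned that trading the strong metal-hydrogen bond and the hold on the alkene for a carbon-hydrogen bond and a metal-alkyl bond left the step almost thermoneutral and slightly downhill. It expected an early to central, hydride-like saddle point, with Co3-H3 stretched only modestly and C4-H3 still long.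

Now turn to the calculation. Gas-phase electronic energy is meant, counted from the first minimum. The path climbs to a saddle point 1.8 kcal/mol above the start. A single initial conformer stands behind the barrier. How did the forecast fare? The guess of 6.0 kcal/mol for the barrier turned out 4.2 kcal/mol too high. Where does the step end? The second minimum sits 3.7 kcal/mol below the first, and the guess for the end minus the start, -3.0 kcal/mol, lay 0.7 kcal/mol too high. What of the way back? One barrier of the step, forward or back, is near the error of the method. What is missing from these energies? Zero-point energy is missing from the electronic energies, and a hydrogen moves in this step.

Follow the moving hydrogen next. Co3-H3 runs from 1.48 Å in the starting form to 1.49 Å at the top of the barrier and to 1.69 Å in the final form, and for Co3-H3 in the transition state the guess came to 1.52 Å, 0.03 Å too long. C4-H3 runs from 1.67 Å at the top of the barrier to 1.19 Å in the final form, and the forecast of 1.70 Å for C4-H3 in the transition state was 0.03 Å too long. What geometry does it pass through? The angle Co3-H3-C4 is 85° at the top of the barrier. What happens to the alkene and its hold on the metal? In the starting form C6-C4 is 1.36 Å, at the top of the barrier 1.39 Å, in the final form 1.48 Å. In the starting form Co3-C4 is 2.23 Å, at the top of the barrier 2.13 Å, in the final form 2.18 Å. Co3-C6 runs from 2.10 Å at the top of the barrier to 1.98 Å in the final form. Do the carbonyl ligands take part? Co3-C1 is 1.79 Å in the starting form, 1.78 Å at the top of the barrier and 1.73 Å in the final form, and Co3-C5 runs from 1.78 Å in the starting form to 1.80 Å at the top of the barrier and to 1.84 Å in the final form. What does the final form hide? At the end H3 and C4 are held by Co3 in an agostic contact that is not drawn. Where has the carbonyl C1 gone? At the start C1 stands opposite H3 on Co3, and at the end it still stands opposite H3. The drawing fixed which carbon ends on cobalt, and the calculation did not choose it.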